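What happens to this bicycle, which bonds go, and how high is the barrier?

Let us take it slowly and begin with the drawing: `CC(C)(C)OC(=O)[C@H]1C[C@H:7]2[N:3]=[N:4][C@@H:1]1[CH:2]=[N:6]2>>CC(C)(C)OC(=O)[C@H]1C[CH:7]=[N:6][CH:2]=[CH:1]1.[N:4]#[N:3]`. The ester group sits on the ring carbon next to C1. C1 bears N4 and is joined to C2, and C2 carries a double bond to N6. C7 bears N3 and is joined to N6, and a methylene group links C7 to the carbon with the ester group. N3 and N4 are doubly bonded to each other and form the bridge between C1 and C7.

Two bonds break, C1-N4 and N3-C7, and N3 and N4 leave as dinitrogen. In the ring left behind, C1-C2 rises to a double bond, C7-N6 rises to a double bond, and N6-C2 drops to a single bond.

As drawn, from left to right, this step is a retro-Diels-Alder loss of dinitrogen from the bicyclic adduct of an azine and an alkene.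

From the structures alone, the forecaster reasoned that both bonds to the bridge would break in a single event with no intermediate, and that the path would run in one stage. The forecaster reasoned that the gain of the nitrogen-nitrogen triple bond and of conjugation in the ring would shape the barrier and put the transition state in a central position. The forecaster expected C1-N4 to change before N3-C7, since electron deficiency developing at C1 would spread over the neighbouring double bond between C2 and N6, while the lone pair on N6 would offer C7 weaker help.

Now to the calculation, with two conventions. Unless something else is named, an energy here is an electronic energy at B3LYP-D3(BJ)/def2-SVP in the gas phase, and a barrier is counted from the minimum at the reactant end of the path. By bond order is meant the Wiberg bond order in the IAO basis, by charge the IAO charge.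

The bonds to look at are C1-N4 and N3-C7: 26% into the stretch of the path in which the bonds change, the electronic energy at B3LYP-D3(BJ)/def2-SVP in the gas phase stands at 7.5 kcal/mol above the minimum at the reactant end of the path; C1-N4 is 1.85 Å long (bond order 0.58), N3-C7 is 1.77 Å long (0.62).

Where does the transition state lie? The transition state lies at 27% of the stretch of the path in which the bonds change.

And how far have the bond changes come there? The blind forecast that the transition state would be central does not hold: judged by how far the bond changes have come at the transition state, 38% on average (under 40% early, over 60% late), the transition state is early; the per cent of the stretch says where it lies on the way, which is another measure.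

Do C1-N4 and N3-C7 change together or one after the other? The blind forecast that C1-N4 would change before N3-C7 along the path stays open: the calculation does not settle it.

How many stages does the path have? The forecast that the path would run in one stage holds: the path has a single stage.

How high is the climb? The calculation gives a barrier in electronic energy above the minimum at the reactant end of the path at ωB97M-V/def2-TZVP//B3LYP-D3(BJ)/def2-SVP in the gas phase that comes to 10.8 kcal/mol. Beside it stands a barrier in electronic energy above the minimum at the reactant end of the path at B3LYP-D3(BJ)/def2-SVP in the gas phase that comes to 7.4 kcal/mol. The blind forecast of 24.0 kcal/mol for the barrier in electronic energy above the minimum at the reactant end of the path at B3LYP-D3(BJ)/def2-SVP in the gas phase was 16.6 kcal/mol too high.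

On the descent, watch C1-N4 and N3-C7: 74% into the stretch of the path in which the bonds change, the electronic energy at B3LYP-D3(BJ)/def2-SVP in the gas phase stands at 12.9 kcal/mol below the minimum at the reactant end of the path; C1-N4 is 2.32 Å long (bond order 0.11), N3-C7 is 2.26 Å long (0.12).

At 74% of that stretch the path is not yet at its end: the energy there lies 20.8 kcal/mol above the minimum at the product end of the path. For the whole step the calculation gives a -33.7 kcal/mol reaction energy in electronic energy between the minima at the two ends of the path at B3LYP-D3(BJ)/def2-SVP in the gas phase.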